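Question: which bonds change between which atoms in `CC(C)/[CH:7]=[S+:5]/[O-:8].C[C:1](c1ncco1)=[CH2:6]>>CC(C)[C@H:7]1[S:5][O:8][C@@:1](C)(c2ncco2)[CH2:6]1`, and what barrier does the calculation give for this step?

Answer: an isopropyl group and one hydrogen sit on C7, which is doubly bonded to S5, and S5 carries O8. The formal positive charge stands on S5 and the formal negative charge on O8. In the other molecule C1 bears a methyl group and an oxazole ring, joined through the ring carbon that lies between the ring nitrogen and the ring oxygen. C1 is doubly bonded to C6, a methylene end with two hydrogens. The step drawn here, read from left to right, is a 1,3-dipolar cycloaddition of a sulfine (a thiocarbonyl oxide) to an alkene.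

The reacting ends of the sulfine are C7 and O8, with S5 between them; the reacting ends of the alkene are C6 and C1. Two bonds form: C7-C6 joins the carbon with the isopropyl group to the methylene end, and O8-C1 joins the oxygen to the carbon with the methyl group and the oxazole ring. C7-S5 drops to a single bond, and C6-C1 drops to a single bond. S5-O8 is drawn as a single bond on both sides of the arrow. The oxazole ring, the methyl group and the isopropyl group keep their own bonds as drawn.

The product `CC(C)[C@@H:7]1[CH2:6][C@:1](C)(c2ncco2)[O:8][S:5]1` holds a new five-membered ring of C7, C6, C1, O8 and S5, and it carries no formal charges. C7 now bears the isopropyl group and its hydrogen, C1 the methyl group and the oxazole ring, and both are drawn as defined stereocentres.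

The geometries come from B3LYP-D3(BJ)/def2-SVP; the barriers, electronic energies in the gas phase, count from the complex of the two partners. From the separated molecules this step's barrier at B3LYP-D3(BJ)/def2-SVP reads 1.1 kcal/mol; they first bind to a complex 8.9 kcal/mol below them, and from that complex the barriers here are counted. The depth of the complex is no sharp number here: in a double-zeta basis close partners borrow each other's basis functions, and that lowers both the complex and the transition state by a few kcal/mol against the separated molecules. 10.0 kcal/mol at B3LYP-D3(BJ)/def2-SVP, 18.2 kcal/mol at ωB97M-V/def2-TZVP: this step's barrier moves by +8.2 kcal/mol between the two. Eight of ten of the 450 steps of its class computed alike show a move between +7.0 kcal/mol and +8.9 kcal/mol, with a median of +8.0 kcal/mol: this step lies inside that span. Add the class's median to a barrier at B3LYP-D3(BJ)/def2-SVP: in eight of ten or more of these steps the sum lay within 1.0 kcal/mol of the barrier at ωB97M-V/def2-TZVP; on a next step of the class allow for as much. On this step itself 10.0 kcal/mol with the median added gives 18.0 kcal/mol, 0.2 kcal/mol from the 18.2 kcal/mol at ωB97M-V/def2-TZVP: within that allowance; taken as it is, the barrier at B3LYP-D3(BJ)/def2-SVP misses that at ωB97M-V/def2-TZVP by 8.2 kcal/mol; this step is itself among the 450 steps counted.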